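Exam question: for the step `COC[C:5]#[N+:6][CH-:4]/[CH:8]=[CH:1]\[CH3:2]>>COC/[CH:5]=[N:6]/[CH:4]=[CH:8]\[CH:1]=[CH2:2]`, follow the hydrogen from one end of the path to the other, and state where the transition state lies and how high the barrier stands.

The bond to be made is H2-C5 and the bond to be broken is H2-C2. As drawn, from left to right, this step is a [1,6] shift of hydrogen from a methyl group, cis to the dipole on the far carbon of the vinyl group, to the nitrile carbon of a C-vinyl nitrile ylide, giving a 2-azatriene.

Read the reactant along its chain. C2 is the methyl carbon and bears H2 among its three hydrogens. C2 is joined to C1, C1 is double-bonded to C8, and C8 is joined to C4, the carbon with the formal negative charge. C4 is joined to N6, which bears the formal positive charge and a triple bond to C5. C5 carries the methoxymethyl group and bears no hydrogen in the reactant. The chain from C2 to C5 counts six atoms, and H2 has to pass from one end of it to the other.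

In the product the formal charges are gone. C5 bears the former H2 and a double bond to N6, and C2 is a methylene end, double-bonded to C1. As drawn, C2-C1 rises to a double bond, C8-C4 rises to a double bond and C1-C8 drops to a single bond.

Two conventions apply from here on. Energies are given in electronic energy at B3LYP-D3(BJ)/def2-SVP in the gas phase and a barrier is counted from the minimum at the reactant end of the path, unless something else is named. The charges are IAO charges and the bond orders are of Wiberg's kind, in the IAO basis.

The atoms to look at along the path are H2, C2 and C5. In the calculation, the point at 3% of the stretch of the path in which the bonds change has an electronic energy at B3LYP-D3(BJ)/def2-SVP in the gas phase of 3.8 kcal/mol above the minimum at the reactant end of the path, with 2.09 Å for H2-C5 (bond order 0.05), 1.11 Å for H2-C2 (0.90).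

Where does the transition state lie? The transition state lies at 56% of the stretch of the path in which the bonds change.

Is it early, central or late? At the transition state the two forming and breaking bonds stand, on average, at 44% of their change in bond order; under 40% counts as early and over 60% as late, so it is central; the per cent of the stretch measures something else, the place on the way.

How high is the barrier? The calculation gives a 10.8 kcal/mol barrier at B3LYP-D3(BJ)/def2-SVP in the gas phase, in electronic energy, above the minimum at the reactant end of the path. Beside it stands a 13.5 kcal/mol barrier at ωB97M-V/def2-TZVP//B3LYP-D3(BJ)/def2-SVP in the gas phase, in electronic energy, above the minimum at the reactant end of the path.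

At the transition state the bonds to look at are H2-C5 and H2-C2. On the computed path, the point at 56% of the stretch of the path in which the bonds change has an electronic energy at B3LYP-D3(BJ)/def2-SVP in the gas phase of 10.8 kcal/mol above the minimum at the reactant end of the path, with 1.42 Å for H2-C5 (bond order 0.40), 1.31 Å for H2-C2 (0.53).

The path goes on beyond the point at 56% of that stretch: the energy there is still 26.3 kcal/mol above the minimum at the product end of the path. The step has a reaction energy of -15.5 kcal/mol at B3LYP-D3(BJ)/def2-SVP in the gas phase, in electronic energy, between the minima at the two ends of the path.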